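`C1CC1[N+:9](=[CH2:5])[O-:1].COC(=O)C[C:6]#[CH:7]`

A cyclopropyl group sits on N9 of the nitrone `C1CC1[N+:9](=[CH2:5])[O-:1]`, where N9 carries the formal positive charge, a double bond to the methylene carbon C5 and a single bond to the formally negative oxygen O1. The partner `COC(=O)C[C:6]#[CH:7]` is a terminal alkyne and a methyl ester: C7 is the alkyne carbon that bears hydrogen, and C6, the internal alkyne carbon, bears a methylene group that links it to the ester carbonyl. C5 bears two hydrogens and is joined to nothing else but N9. The ester group stands one carbon away from C6, and C7 has no substituent besides its hydrogen. Two bonds form: C5-C7 joins the methylene end of the nitrone to the terminal alkyne carbon, and O1-C6 joins the oxygen to the substituted alkyne carbon. The C5-N9 double bond drops to a single bond, and the C7-C6 triple bond drops to a double bond. The product `COC(=O)C[C:6]1=[CH:7][CH2:5][N:9](C2CC2)[O:1]1` has a new five-membered ring and carries no formal charges. This reaction's class has a card (the numbers of one class's reactions, counted together), which rests on 55 reactions of our own computing; each is, as drawn, a 1,3-dipolar cycloaddition of a nitrone to an alkyne; these reactions all pair a nitrone with a terminal alkyne; of each the card counts the path that bonds the substituted carbon of the alkyne to the oxygen end of the dipole. A barrier counts from the separated molecules; all energies are electronic, at ωB97M-V/def2-TZVP//B3LYP-D3(BJ)/def2-SVP in the gas phase. From 8.0 kcal/mol to 12.7 kcal/mol run the middle eight tenths of the card's barriers; the median of all is 10.6 kcal/mol. Tried on its own members, each left out in turn, the median of the others misses the calculated barrier by 1.5 kcal/mol on the mean; 67% of these estimates lie within two kcal/mol. The estimate for this reaction is 10.5 kcal/mol: the median of the members beside it. This reaction's own calculation finds a barrier of 11.3 kcal/mol. That lies inside the span of the card's middle eight tenths. The estimate stands 0.8 kcal/mol too low, which is smaller than the 1.5 kcal/mol that the card errs by on the mean. At the saddle point, the card has C5-C7 between 2.13 Å and 2.20 Å in eight of ten reactions and estimates 2.16 Å; calculated: 2.12 Å; the card has O1-C6 between 2.07 Å and 2.24 Å in eight of ten reactions and estimates 2.16 Å; calculated: 2.17 Å.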